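`C[C:2]([CH:7]=[CH2:1])=[CH2:5].O=C1C=CC(=O)[CH:6]=[C:3]1Cl`

Six atoms make up the ring in which the bonds change: C1, C7, C2 and C5 of the diene `[CH2:1]=[CH:7][C:2](=[CH2:5])C`, and C3 and C6 of the chlorinated quinone `O=C1C=CC(=O)[C:3](Cl)=[CH:6]1`. C3 bears the chlorine; C6 bears a hydrogen. The new bonds are C1-C3 and C5-C6, and with them a six-membered carbocycle is closed onto the quinone ring in `CC1=CC[C@]2(Cl)C(=O)C=CC(=O)[C@@H]2C1`.

Within the diene, C7-C2 rises to a double bond. C1-C7 drops to a single bond, C2-C5 drops to a single bond, and C3-C6 drops to a single bond. The transition state is the endo one.

How high is this saddle point, and above what is the height counted? Before any value is quoted the convention has to be fixed: energies are given in electronic energy at ωB97M-V/def2-TZVP//B3LYP-D3(BJ)/def2-SVP in the gas phase, unless something else is named, and a barrier is counted from the separated molecules.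

On that footing the approach of the two molecules meets a barrier of 13.5 kcal/mol in electronic energy above the separated molecules at ωB97M-V/def2-TZVP//B3LYP-D3(BJ)/def2-SVP in the gas phase.

What does the same saddle point cost when the two molecules already lie side by side? From that starting point the calculation finds a barrier of 17.2 kcal/mol in electronic energy above the complex of the two partners at ωB97M-V/def2-TZVP//B3LYP-D3(BJ)/def2-SVP in the gas phase.

How far apart do the two starting points lie at the level of the geometries themselves? There, counted from the complex of the two partners the barrier in electronic energy at B3LYP-D3(BJ)/def2-SVP in the gas phase is 6.5 kcal/mol higher than counted from the separated molecules. One caution: in a basis of this size each partner borrows the other's basis functions once the two are close, which lowers the complex and the transition state by a few kcal/mol against the separated molecules (basis-set superposition).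

Which value does each of the other levels return for the unchanged geometries? Side by side, the barrier in electronic energy above the separated molecules in the gas phase, always with the saddle point and the minima on both sides as optimised at B3LYP-D3(BJ)/def2-SVP, comes to 6.2 kcal/mol at B3LYP-D3(BJ)/def2-SVP, 10.0 kcal/mol at M06-2X/6-311+G(d,p), 13.0 kcal/mol at M06-2X/def2-TZVP, 3.8 kcal/mol at PBE0-D3(BJ)/def2-SVP and 13.5 kcal/mol at ωB97M-V/def2-TZVP.

How does each stand against the level of the geometries? For one of them, set against B3LYP-D3(BJ)/def2-SVP, M06-2X/6-311+G(d,p)//B3LYP-D3(BJ)/def2-SVP raises the barrier, counted from the separated molecules, by 3.8 kcal/mol, both in electronic energy in the gas phase. With the other basis, set against B3LYP-D3(BJ)/def2-SVP, M06-2X/def2-TZVP//B3LYP-D3(BJ)/def2-SVP raises the barrier, counted from the separated molecules, by 6.8 kcal/mol, both in electronic energy in the gas phase. In the remaining case, set against B3LYP-D3(BJ)/def2-SVP, PBE0-D3(BJ)/def2-SVP//B3LYP-D3(BJ)/def2-SVP lowers the barrier, counted from the separated molecules, by 2.5 kcal/mol, both in electronic energy in the gas phase.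

What does a surrounding medium do to the height? For toluene, going from the gas phase to a conductor-like polarizable continuum model of toluene at B3LYP-D3(BJ)/def2-SVP, in electronic energy, moves the barrier, counted from the separated molecules, by 0.7 kcal/mol, which counts as about the same, and going from the gas phase to the SMD (solvation model based on density) continuum model of toluene at B3LYP-D3(BJ)/def2-SVP, in electronic energy, moves the barrier, counted from the separated molecules, by 0.3 kcal/mol, which counts as about the same. For acetonitrile, going from the gas phase to a conductor-like polarizable continuum model of acetonitrile at B3LYP-D3(BJ)/def2-SVP, in electronic energy, lowers the barrier, counted from the separated molecules, by 1.5 kcal/mol, while going from the gas phase to the SMD (solvation model based on density) continuum model of acetonitrile at B3LYP-D3(BJ)/def2-SVP, in electronic energy, moves the barrier, counted from the separated molecules, by 0.8 kcal/mol, which counts as about the same.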